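Which bonds change in the step below, and what barrier does it carry? In `CO[C:1](=O)[C@:7]1(C)[CH:4]=[CH:3][CH:8]=[C:2]1COC(C)=O>>CO[C:1](=O)[C@H:4]1[C:7](C)=[C:2](COC(C)=O)[CH:8]=[CH:3]1`, the reactant is a cyclopentadiene ring whose saturated carbon C7 bears a methyl group and the carbonyl carbon C1 of a methyl ester, and its neighbour C2 bears a methylene that carries an acetate. As drawn, from left to right, this step is a [1,5]-sigmatropic shift of an acyl group around a cyclopentadiene ring.

The five ring atoms of the reactant run C7, C4, C3, C8, C2 and back to C7. C7 holds no hydrogen and has four single bonds: to C4, to C2, to the methyl carbon and to C1. C4 and C3 are joined by a double bond, C3 and C8 by a single bond, and C8 and C2 by a double bond; each of C4, C3 and C8 carries one hydrogen, and C2 carries none. C1 holds a carbonyl oxygen and a methoxy group, and these stay on it from reactant to product. The ester group passes from C7 to the adjacent ring atom C4: the C1-C7 bond breaks and the C1-C4 bond forms. Around the ring, C7-C2 rises to a double bond and C3-C8 rises to a double bond, while C4-C3 drops to a single bond and C8-C2 drops to a single bond. The product is a cyclopentadiene again, with C4 as its saturated carbon, bearing the ester group and one hydrogen; the new double bond C7-C2 carries the methyl group at one end and the acetate-bearing methylene at the other, and the new double bond C3-C8 carries a hydrogen on each carbon.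

Geometries from B3LYP-D3(BJ)/def2-SVP; on them electronic energies in the gas phase, barriers from the reactant at its lowest located minimum. +0.3 kcal/mol: by so much this step's barrier moves from B3LYP/def2-SVP, 27.1 kcal/mol, to B3LYP-D3(BJ)/def2-SVP, 27.4 kcal/mol. For that change the class's median is +0.4 kcal/mol over 136 steps computed alike; eight of ten lie between -0.3 kcal/mol and +1.2 kcal/mol; this step lies inside that span. A small median move, +0.4 kcal/mol: what counts on a next step of this class computed alike is the allowance, 0.8 kcal/mol around the barrier at B3LYP/def2-SVP with the median added: it held in eight of ten or more of these steps. For this step too the sum came within the allowance: 27.5 kcal/mol, 0.1 kcal/mol from its barrier at B3LYP-D3(BJ)/def2-SVP; without the median added the miss is 0.3 kcal/mol; this step is one of the 136 steps counted.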